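`C/[N:6]=[N+:7](\C)[N-:2]C(=O)CC#N.N#CC[C:9]#[CH:5]`

Start with the bonds to be made and broken at N6, N7, N2, C9 and C5 in this reaction: `C/[N:6]=[N+:7](\C)[N-:2]C(=O)CC#N.N#CC[C:9]#[CH:5]>>C[N:6]1[N:7](C)[N:2](C(=O)CC#N)[CH:5]=[C:9]1CC#N`. On the left stand two partners. One is `C/[N:6]=[N+:7](\C)[N-:2]C(=O)CC#N`, a chain of three nitrogens: N6 carries a methyl group and is double-bonded to N7, N7 carries the second methyl group and the formal plus charge, and N2 carries the formal minus charge and a cyanoacetyl group. The other is `[CH:5]#[C:9]CC#N`, a terminal alkyne: C5 is the end carbon with its hydrogen, and C9 is the inner carbon, which carries the cyanomethyl side chain. Two bonds form, N6-C9 and N2-C5. Each end of the nitrogen chain picks up one alkyne carbon. N6-N7 drops to a single bond, and C9-C5 drops to a double bond. N7-N2 is drawn as a single bond on both sides of the arrow. No bond between these atoms is lost outright. Now read the product, `C[N:6]1[C:9](CC#N)=[CH:5][N:2](C(=O)CC#N)[N:7]1C`. N6, with its methyl group, is tied to C9, the carbon with the cyanomethyl side chain, and N2, with its cyanoacetyl group, is tied to C5, the carbon that keeps its hydrogen. N6, N7, N2, C5 and C9 make up a five-membered ring, and the one double bond of that ring joins C5 and C9. The two cyano groups and the carbonyl group stand outside the ring and are untouched. At the transition state the reacting atoms form a ring of five atoms. How high is the barrier to reach it?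

Each number in a solvent rests on single points at the gas-phase geometries, in electronic energy at B3LYP-D3(BJ)/def2-SVP, and is set against the gas phase; the barrier is counted from the complex of the two partners; up to 0.5 kcal/mol counts as about the same. The calculation finds a barrier of 17.3 kcal/mol in the gas phase. In acetonitrile the conductor-like model lowers the barrier by 0.6 kcal/mol and SMD lowers it by 0.6 kcal/mol. In toluene the conductor-like model lowers the barrier by 0.3 kcal/mol and SMD lowers it by 0.5 kcal/mol: both count as about the same as in the gas phase. Between the two solvents in the conductor-like model the barrier differs by 0.3 kcal/mol, which counts as about the same. By charge is meant the IAO charge. The labelled atoms are the three chain nitrogens N6, N7 and N2 and the two alkyne carbons C9 and C5, and at them N6-C9 and N2-C5 form, N6-N7 drops to a single bond and C9-C5 drops to a double bond. Signs aside, the labelled atoms bear 0.25 e less charge at the transition state than at the reactant end of the path. Of every 100 steps computed alike whose labelled atoms bear over 0.10 e less charge, signs aside, at the transition state, acetonitrile in the conductor-like model lowers the barrier in 31, leaves it about the same in 35 and raises it in 34: this step is one of the 31 with the lower barrier; in SMD acetonitrile lowers this step's barrier.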